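A first thought comes straight from the pair of structures, `CC[C:9](=O)[O:5]/[CH:4]=[N:8]/c1ccc(C#N)cc1>>CC[C:9](=O)[N:8](c1ccc(C#N)cc1)[CH:4]=[O:5]`. The step drawn here, read from left to right, is a Mumm rearrangement. The forecaster reasoned that the propanoyl group would migrate from oxygen to nitrogen within one molecule. In the drawing, C9, the carbonyl carbon of that group, is bonded to O5 on the left and to N8 on the right. O5 and N8 both stand on C4, and N8 also carries the aryl ring with its para cyano group. N8-C9 forms and O5-C9 breaks, while C4-O5 rises to a double bond and C4-N8 drops to a single bond.

The forecaster pictured the lone pair of N8 attacking C9 while O5-C9 lengthened and broke. It reasoned that C9 would pass through a tight cycle of N8, C9, O5 and C4. It thought that this cycle would keep the forming and breaking bonds nearly at right angles to the carbonyl axis. Such an arrangement was thought to make the step an activated one. The forecaster argued that the aryl group would draw the lone pair of N8 into the ring. It expected the cyano group to pull further and to leave N8 a rather weak nucleophile. The forecaster concluded that the barrier should stand above that of an alkyl imine. It assumed that the ethyl group on C9 would offer hardly any help.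

For the geometry, the forecaster expected N8-C9 to stay long at the saddle point since nitrogen would be the poorer partner. It reasoned that O5-C9 should be stretched well beyond a normal ester bond and remain uncleaved. The forecaster assumed a step that would be exothermic but not strongly so. It judged that the transition state should be central, with fairly symmetric partial bonds.

The optimised saddle point has a single imaginary frequency of 321i cm-1. Of the stretching of the two forming and breaking bonds in the imaginary mode, N8-C9 makes up 37%, and of the stretching of the two forming and breaking bonds in the imaginary mode, O5-C9 makes up 63%.

The nitrogen side of the transfer has N8-C9 at 1.43 Å at the product end of the path, and the saddle point has N8-C9 at 1.95 Å at the transition state. The forecast of 1.95 Å for N8-C9 came out exactly right, which counts as a hit. The oxygen side starts from O5-C9 at 1.42 Å at the reactant end of the path and reaches O5-C9 at 1.85 Å at the transition state. The forecast of 1.80 Å for O5-C9 came out 0.05 Å too short, which counts as a hit.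

The next question is how far the bonds have changed, and by bond order is meant the Wiberg bond order in the IAO basis, by charge the IAO charge, at B3LYP-D3(BJ)/def2-SVP. The calculation has N8-C9 with a bond order of 0.38 at the transition state beside O5-C9 with a bond order of 0.40. Around C4, the optimised structure holds C4-O5 with a bond order of 1.41 and C4-N8 with a bond order of 1.49. N8-C9 stands at 36% of its change in bond order, and O5-C9 stands at 56% of its change in bond order. On average the two forming and breaking bonds stand at 46% of their change in bond order, with a synchronicity of 0.79 at the transition state. The blind forecast that the transition state would be central holds: the transition state is central.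

Charges on the atoms of the transfer come next. The carbonyl carbon carries a charge of 0.54 e on C9 at the reactant end of the path and a charge of 0.50 e on C9 at the transition state. The migration terminus shows a charge of -0.32 e on N8 at the reactant end of the path and a charge of -0.29 e on N8 at the transition state. The departing oxygen shows a charge of -0.32 e on O5 at the reactant end of the path and a charge of -0.42 e on O5 at the transition state.

The energy of the step remains. Unless something else is named, an energy here is an electronic energy at ωB97M-V/def2-TZVP on geometries from B3LYP-D3(BJ)/def2-SVP in the gas phase and a barrier is counted from the reactant at its lowest located minimum. The overall balance comes out as a -10.1 kcal/mol reaction energy at ωB97M-V/def2-TZVP//B3LYP-D3(BJ)/def2-SVP in the gas phase, in electronic energy, between the reactant and the product, each at its lowest located minimum. Two continuum treatments of the surroundings come next. At B3LYP-D3(BJ)/def2-SVP, in electronic energy, the SMD (solvation model based on density) continuum model of toluene in place of the gas phase lowers the barrier, counted from the reactant at its lowest located minimum, by 1.2 kcal/mol. At B3LYP-D3(BJ)/def2-SVP, in electronic energy, the SMD (solvation model based on density) continuum model of acetonitrile in place of the gas phase lowers the barrier, counted from the reactant at its lowest located minimum, by 1.2 kcal/mol. The height of the step remains to be read across the functionals. One set of structures, the saddle point and the minima on both sides as optimised at B3LYP-D3(BJ)/def2-SVP, gives a barrier in electronic energy above the reactant at its lowest located minimum in the gas phase of 22.1 kcal/mol at B3LYP-D3(BJ)/def2-SVP, 22.5 kcal/mol at PBE0-D3(BJ)/def2-TZVP, 25.1 kcal/mol at ωB97X-D/def2-SVP, 24.6 kcal/mol at ωB97X-D/def2-TZVP and 24.7 kcal/mol at ωB97M-V/def2-TZVP. The blind forecast of 30.0 kcal/mol for the barrier in electronic energy above the reactant at its lowest located minimum at ωB97M-V/def2-TZVP//B3LYP-D3(BJ)/def2-SVP in the gas phase came out 5.3 kcal/mol too high.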